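`c1ccc([N+:7](=[CH2:2])[O-:8])cc1.CO[CH:4]=[CH2:9]`

Both reactions start from the same dipole, `c1ccc([N+:7](=[CH2:2])[O-:8])cc1`, with a carbon C2 and an oxygen O8 joined through N7, which carries the phenyl ring. Both alkenes offer it a carbon-carbon double bond, C9-C4, with C9 as the methylene end. In both reactions two bonds form, C2-C9 and O8-C4, and a five-membered ring closes that holds O8, N7, C2, C9 and C4. The methoxy member is drawn as `c1ccc([N+:7](=[CH2:2])[O-:8])cc1.CO[CH:4]=[CH2:9]>>CO[C@H:4]1[O:8][N:7](c2ccccc2)[CH2:2][CH2:9]1`. The formyl member runs the same way from the alkene `O=C[CH:4]=[CH2:9]`.

The one change is the group on C4, methoxy in one member and formyl in the other. It sits directly on an atom that gains a bond, and C9, the other alkene carbon, stands next to it. What does the exchange do to the barrier? Which of the two new bonds does it reach, the one ending on C4 or the one ending on C9? How evenly do they form, and where does the step end?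

Unless something else is named, an energy here is an electronic energy at ωB97M-V/def2-TZVP on geometries from B3LYP-D3(BJ)/def2-SVP in the gas phase and a barrier is counted from the separated molecules. Going from the formyl member to the methoxy member raises the barrier in electronic energy above the separated molecules at ωB97M-V/def2-TZVP//B3LYP-D3(BJ)/def2-SVP in the gas phase by 2.9 kcal/mol, from 5.8 kcal/mol to 8.7 kcal/mol.

Each transition state has the reacting atoms in a ring of five atoms; it is endo in the methoxy member, and endo and s-cis in the formyl member. By bond order is meant the Wiberg bond order in the IAO basis, at B3LYP-D3(BJ)/def2-SVP. The bond to ask about then is O8-C4, which ends on the carbon that carries the group. The optimised structures show 2.08 Å for C2-C9 and 2.39 Å for O8-C4 at the transition state of the formyl member, against 2.14 Å for C2-C9 and 2.37 Å for O8-C4 at the transition state of the methoxy member. The two members are about the same in the O8-C4 distance and the mean share of their change in bond order that the two forming bonds have made, all at the transition state. The other new bond, C2-C9, ends on the neighbouring carbon. For this bond, C2-C9 at the transition state of the formyl member, 2.08 Å, is shorter than that bond at the transition state of the methoxy member, 2.14 Å.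

Which of the two new bonds has come further in each member? At the transition state of the formyl member, C2-C9 is further along than O8-C4, and at the transition state of the methoxy member, C2-C9 is further along than O8-C4. How evenly do the two bonds change? The synchronicity at the transition state of the formyl member, 0.64, is smaller than that at the transition state of the methoxy member, 0.74. Along the path as a whole, the transition state is early in both members.

The ring closes in both members with the varied group still on C4. For the end of the step, the reaction energy in electronic energy between the separate, relaxed molecules of the two sides at ωB97M-V/def2-TZVP//B3LYP-D3(BJ)/def2-SVP in the gas phase for the formyl member, -37.3 kcal/mol, is higher than that for the methoxy member, -43.4 kcal/mol. Back at the barrier, the barrier in electronic energy above the separated molecules at B3LYP-D3(BJ)/def2-SVP in the gas phase for the methoxy member, 2.0 kcal/mol, is higher than that for the formyl member, -2.1 kcal/mol.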